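Exam question: which bonds change in the step `COC(OC)/[CH:1]=[S+:7]/[O-:5].FC(F)(F)[C:2]#[C:8]C(F)(F)F>>COC(OC)[C@@H:1]1[S:7][O:5][C:8](C(F)(F)F)=[C:2]1C(F)(F)F`, and what barrier does the calculation give for it?

Five atoms make up the ring in which the bonds change at the saddle point: C1, S7 and O5 from `COC(/[CH:1]=[S+:7]/[O-:5])OC`, C2 and C8 from `FC(F)(F)[C:2]#[C:8]C(F)(F)F`. In `COC(/[CH:1]=[S+:7]/[O-:5])OC`, C1 carries one hydrogen and the dimethoxymethyl group and is drawn with a double bond to S7. S7 bears a formal plus charge and is singly bonded to O5, which bears a formal minus charge. That gives a chain of three atoms with S7 in the middle and with C1 and O5 as its two ends. In `FC(F)(F)[C:2]#[C:8]C(F)(F)F`, C2 and C8 are joined by a triple bond, and each of them bears one trifluoromethyl group. The two ends of the triple bond carry the same group, so either pairing with the ends of the chain leads to the same connectivity. As labelled, C1 meets C2 and O5 meets C8.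

Two bonds form in the same step: C1-C2 and O5-C8. C1-S7 drops to a single bond, and C2-C8 goes from a triple bond to a double bond. The product `COC(OC)[C@@H:1]1[S:7][O:5][C:8](C(F)(F)F)=[C:2]1C(F)(F)F` holds a five-membered ring that runs C1, S7, O5, C8, C2 and closes back on C1. In it, S7 and O5 carry no formal charge, and the only double bond of the ring lies between C2 and C8. C1 is now a stereocentre with its hydrogen, the dimethoxymethyl group, S7 and C2 as neighbours. C2 and C8 each keep their trifluoromethyl group, and C8 also holds O5. No bond inside the dimethoxymethyl group or the trifluoromethyl groups changes. What remains is the height of the barrier for this one step.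

Energies are electronic, at B3LYP-D3(BJ)/def2-SVP; the barrier is counted from the complex of the two partners; each number in a solvent rests on single points at the gas-phase geometries and is set against the gas phase; 0.5 kcal/mol or less counts as about the same. The calculation finds a barrier of 12.5 kcal/mol in the gas phase for this step. For acetonitrile, the conductor-like model raises the barrier by 0.8 kcal/mol; SMD raises it by 0.4 kcal/mol: the second counts as about the same as in the gas phase. For toluene, the conductor-like model raises the barrier by 0.4 kcal/mol; SMD raises it by 0.3 kcal/mol: both count as about the same as in the gas phase. In the conductor-like model the barrier comes out about the same in acetonitrile and in toluene: 0.4 kcal/mol apart. By charge is meant the IAO charge. The labelled atoms are, as drawn, C1, S7 and O5 of the three-atom chain and C2 and C8 of the triple bond; at them C1-C2 and O5-C8 form, C1-S7 drops to a single bond, and C2-C8 goes from a triple bond to a double bond. The labelled atoms bear 0.28 e less charge, whatever its sign, at the transition state than at the reactant end of the path. Of every 100 steps computed alike whose labelled atoms bear over 0.10 e less charge, signs aside, at the transition state, acetonitrile in the conductor-like model lowers the barrier in 31, leaves it about the same in 36 and raises it in 33: this step is one of the 33 with the higher barrier; in SMD acetonitrile leaves this step's barrier about the same. Oxidised sulfur needs a larger basis than def2-SVP. This step's gas-phase barrier is better taken from ωB97M-V/def2-TZVP, which on the same geometries gives 19.9 kcal/mol.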